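Two bonds change in `Fc1ccc(-c2ccc[c:3]([N+:6]#[C-:4])c2)cc1>>Fc1ccc(-c2ccc[c:3]([C:4]#[N:6])c2)cc1`: C3-N6 breaks and C3-C4 forms. As drawn, from left to right, this step is a rearrangement of an isocyanide to a nitrile. C3 is a carbon of a benzene ring, and a second benzene ring, bearing fluorine, is attached meta to C3. On the reactant side N6 stands between C3 and C4, with a formal positive charge on N6 and a formal negative charge on C4. On the product side C4 stands between C3 and N6, and neither atom carries a formal charge. A carbon-nitrogen triple bond is drawn on both sides, so the same two-atom group stays on C3 and only its point of attachment changes.

The saddle point and the minima on both sides were optimised at B3LYP-D3(BJ)/def2-SVP, and every other level in this discussion is a single point on those geometries. Two questions are open. How high does the saddle point lie above the reactant, and what separates the two sides of the step? And how far do these numbers differ from level to level?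

Barriers are counted from the reactant at its lowest located minimum; unless something else is named they are given in electronic energy, in the gas phase, at B3LYP-D3(BJ)/def2-SVP. For this rearrangement the calculation gives a barrier in electronic energy above the reactant at its lowest located minimum at B3LYP-D3(BJ)/def2-SVP in the gas phase that comes to 42.2 kcal/mol. For the overall step it finds a reaction energy of -19.2 kcal/mol in electronic energy between the separate, relaxed molecules of the two sides at B3LYP-D3(BJ)/def2-SVP in the gas phase.

The next level keeps the functional of the optimisation and changes the basis set. What becomes of the saddle point there? On the same geometries the calculation yields a barrier in electronic energy above the reactant at its lowest located minimum at B3LYP-D3(BJ)/def2-TZVP//B3LYP-D3(BJ)/def2-SVP in the gas phase that comes to 39.3 kcal/mol. The overall step comes out as a reaction energy of -20.9 kcal/mol in electronic energy between the separate, relaxed molecules of the two sides at B3LYP-D3(BJ)/def2-TZVP//B3LYP-D3(BJ)/def2-SVP in the gas phase. In electronic energy in the gas phase, the change from B3LYP-D3(BJ)/def2-SVP to B3LYP-D3(BJ)/def2-TZVP//B3LYP-D3(BJ)/def2-SVP lowers the barrier, counted from the reactant at its lowest located minimum, by 2.8 kcal/mol.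

The remaining level keeps the basis set of the optimisation and changes the functional. How high is the saddle point here? On those geometries the saddle point shows a barrier in electronic energy above the reactant at its lowest located minimum at PBE0-D3(BJ)/def2-SVP//B3LYP-D3(BJ)/def2-SVP in the gas phase that comes to 41.2 kcal/mol. For the overall step there is a reaction energy of -19.8 kcal/mol in electronic energy between the separate, relaxed molecules of the two sides at PBE0-D3(BJ)/def2-SVP//B3LYP-D3(BJ)/def2-SVP in the gas phase. In electronic energy in the gas phase, the change from B3LYP-D3(BJ)/def2-SVP to PBE0-D3(BJ)/def2-SVP//B3LYP-D3(BJ)/def2-SVP moves the barrier, counted from the reactant at its lowest located minimum, by 1.0 kcal/mol, which counts as about the same.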